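The reaction `N#C[C:10]1=[C:4](C#N)[C@H:1]2[CH2:3][CH2:7][C@@H:9]1[CH:2]=[C:11]2c1ccccn1>>N#C[c:10]1[c:4](C#N)[cH:1][c:11](-c2ccccn2)[cH:2][cH:9]1.[CH2:3]=[CH2:7]` has two bonds to break, C1-C3 and C9-C7, and no new link to make between atoms that stand apart in the reactant. Every other change is a change of bond order among atoms already joined. The reactant is a bicyclic diene. Its two bridgehead carbons, C1 and C9, each carry one hydrogen and are linked by three bridges. The saturated bridge consists of the two methylene carbons C3 and C7. In the second bridge, C4 and C10 are joined by a double bond and each bears a cyano group. In the third, C2 and C11 are joined by a double bond, and C11 bears the pyridyl group. C1-C3 ties one bridgehead to one end of the saturated bridge, and C9-C7 ties the other bridgehead to its other end. With both broken, the saturated bridge leaves as ethylene, `[CH2:3]=[CH2:7]`, and C7-C3 rises to a double bond. The six carbons C1, C4, C10, C9, C2 and C11 stay behind as one ring, the benzene ring of `N#C[c:10]1[cH:9][cH:2][c:11](-c2ccccn2)[cH:1][c:4]1C#N`. C1-C4, C1-C11, C10-C9 and C9-C2, single bonds in the reactant, gain double-bond character. C4-C10 and C2-C11, the two double bonds of the reactant, end as ring bonds of the same benzene ring. The two cyano groups stand on the neighbouring carbons C4 and C10, and the pyridyl group on C11 stands para to C10. C1, C2 and C9 keep their hydrogens. One molecule thus becomes two. How high is the barrier to this fragmentation?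

Each number in a solvent rests on single points at the gas-phase geometries, in electronic energy at B3LYP-D3(BJ)/def2-SVP, and is set against the gas phase; the barrier is counted from the minimum at the reactant end of the path; up to 0.5 kcal/mol counts as about the same. The calculation finds a barrier of 30.6 kcal/mol in the gas phase for this fragmentation. The conductor-like model lowers the barrier by 0.9 kcal/mol in acetonitrile and lowers it by 0.5 kcal/mol in toluene: the second counts as about the same as in the gas phase. SMD lowers the barrier by 0.2 kcal/mol in acetonitrile and raises it by 0.3 kcal/mol in toluene: both count as about the same as in the gas phase. For toluene SMD leaves the barrier 0.8 kcal/mol above the conductor-like model's, the larger of the two gaps between the models. Charges are IAO charges. The labelled atoms are, as drawn, the bridgeheads C1 and C9, the methylene carbons C3 and C7, and the four doubly bonded carbons C2, C4, C10 and C11; at them C1-C3 and C9-C7 break, C7-C3 rises to a double bond, and the six bonds of the ring through C1, C4, C10, C9, C2 and C11 change their order. The labelled atoms bear about as much charge, whatever its sign, at the transition state as at the reactant end of the path. Take 100 steps computed alike whose labelled atoms bear about as much charge, signs aside, at the transition state: acetonitrile in the conductor-like model lowers the barrier in 46 of them, leaves it about the same in 36 and raises it in 18; this step is among the 46 with the lower barrier; in SMD acetonitrile leaves this step's barrier about the same.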